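`Cl/[CH:2]=[CH:5]\[CH:3]=[CH2:4].O=C/[CH:6]=[CH:8]/Cl`

Notes to self on this diene series. Start with what sits on the reacting atoms. Every member takes the same dienophile, `O=C/[CH:6]=[CH:8]/Cl`: C6 carries the aldehyde group and C8 carries a chlorine. The diene partner is a butadiene with one group on its terminal carbon C2, and its other end, C4, is a bare methylene. The group on C2 is what varies: chlorine in `[CH2:4]=[CH:3]/[CH:5]=[CH:2]\Cl`, a cyano group in `[CH2:4]=[CH:3]/[CH:5]=[CH:2]\C#N`, an acetoxy group in `[CH2:4]=[CH:3]/[CH:5]=[CH:2]\OC(C)=O` and a methoxy group in `[CH2:4]=[CH:3]/[CH:5]=[CH:2]\OC`. Sorting by the atom joined to C2, the chloro member has chlorine there and the cyano member has a carbon, while the acetoxy and methoxy members share an oxygen. That oxygen carries an acetyl group in one and a methyl group in the other. The varied group therefore stands directly on a reacting atom.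

Two new bonds form, C4-C8 and C2-C6, and the reacting atoms make a ring of six atoms at the transition state. C3-C5 rises to a double bond. C4-C3 drops to a single bond, C5-C2 drops to a single bond, and C8-C6 drops to a single bond. Written out for the methoxy member: `CO/[CH:2]=[CH:5]\[CH:3]=[CH2:4].O=C/[CH:6]=[CH:8]/Cl>>CO[C@@H:2]1[CH:5]=[CH:3][CH2:4][C@H:8](Cl)[C@H:6]1C=O`.

What would one expect from the structures alone? The forecaster reasoned that the dienophile was electron-poor and that the barrier should fall as the diene became richer in electrons. The forecaster expected that the methoxy member would have the lowest barrier, since its group should be the strongest donor and small. The forecaster thought that the acetoxy member would come second because its oxygen lone pair would be shared with the ester carbonyl. The forecaster judged that the chloro group would donate only weakly and withdraw inductively, and that this member would sit third. The cyano group should withdraw strongly from the diene, and the forecaster expected that this member would have the highest barrier of the four.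

One note for everything that comes now: energies are given in electronic energy at ωB97M-V/def2-TZVP//B3LYP-D3(BJ)/def2-SVP in the gas phase, unless something else is named, and a barrier is counted from the separated molecules. On to the ranking of the four. The blind forecast that the barriers would rise in the order the methoxy member, the acetoxy member, the chloro member and the cyano member does not hold: in rising order of the barrier in electronic energy above the separated molecules at ωB97M-V/def2-TZVP//B3LYP-D3(BJ)/def2-SVP in the gas phase: the methoxy member, 18.1 kcal/mol, and the acetoxy member, 18.9 kcal/mol, about the same; the cyano member, 21.9 kcal/mol; the chloro member, 24.2 kcal/mol. The series spans a range of 6.1 kcal/mol between the lowest and the highest value of the barrier in electronic energy above the separated molecules at ωB97M-V/def2-TZVP//B3LYP-D3(BJ)/def2-SVP in the gas phase in the series. Beside it stands a range of 6.3 kcal/mol between the lowest and the highest value of the barrier in electronic energy above the separated molecules at B3LYP-D3(BJ)/def2-SVP in the gas phase in the series.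

Now the reaction energies. In rising order of the reaction energy in electronic energy between the separate, relaxed molecules of the two sides at ωB97M-V/def2-TZVP//B3LYP-D3(BJ)/def2-SVP in the gas phase: the acetoxy member, -45.8 kcal/mol, and the chloro member, -45.8 kcal/mol, about the same; the methoxy member, -43.2 kcal/mol; the cyano member, -41.7 kcal/mol. Does the reaction energy go along with the barrier here? Among the four members, in two of the four pairs that differ in both, the lower barrier in electronic energy above the separated molecules at ωB97M-V/def2-TZVP//B3LYP-D3(BJ)/def2-SVP in the gas phase goes with the lower reaction energy between the separate, relaxed molecules of the two sides, in the other two with the higher: the two do not go one way together; in one further pair the barrier differs though the reaction energy does not.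

Next quantity: the distance C4-C8 in each optimised structure. In rising order of the length of C4-C8 at the transition state: the cyano member, 1.95 Å; the methoxy member, 1.99 Å; the acetoxy member, 2.04 Å, and the chloro member, 2.04 Å, about the same. Does the C4-C8 distance go along with the barrier? Among the four members, in two of the four pairs that differ in both, the lower barrier in electronic energy above the separated molecules at ωB97M-V/def2-TZVP//B3LYP-D3(BJ)/def2-SVP in the gas phase goes with the shorter C4-C8 distance at the transition state, in the other two with the longer: the two do not go one way together; in one further pair the barrier differs though that distance does not.

Now C2-C6, the new bond at the carbon with the varied group. The oxygen-free pair first: the cyano member has C2-C6 measuring 2.71 Å at the transition state of the cyano member, and the chloro member has C2-C6 measuring 2.49 Å at the transition state of the chloro member. The oxygen pair has C2-C6 measuring 2.68 Å at the transition state of the methoxy member and C2-C6 measuring 2.49 Å at the transition state of the acetoxy member. Does the C2-C6 distance go along with the barrier? Among the four members, in two of the three pairs that differ in both, the lower barrier in electronic energy above the separated molecules at ωB97M-V/def2-TZVP//B3LYP-D3(BJ)/def2-SVP in the gas phase goes with the longer C2-C6 distance at the transition state, in the other one with the shorter: the two do not go one way together; in two further pairs the barrier differs though that distance does not.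

Bond orders come next: bond orders are Wiberg bond orders in the IAO basis, at B3LYP-D3(BJ)/def2-SVP. The transition state is early in all four members. On average the two forming bonds stand at 35% of their change in bond order at the transition state of the methoxy member, and on average the two forming bonds stand at 36% of their change in bond order at the transition state of the cyano member. For the other pair, on average the two forming bonds stand at 36% of their change in bond order at the transition state of the acetoxy member, and on average the two forming bonds stand at 37% of their change in bond order at the transition state of the chloro member. How evenly do the two new bonds change? In rising order of the synchronicity at the transition state: the methoxy member, 0.49, and the cyano member, 0.52, about the same; the acetoxy member, 0.65, and the chloro member, 0.69, about the same. Bond by bond, at the transition state of the methoxy member, C2-C6 is less advanced than C4-C8, and at the transition state of the cyano member, C2-C6 is less advanced than C4-C8. The remaining pair reads the same way: at the transition state of the chloro member, C2-C6 is less advanced than C4-C8, and C4-C8 is further along than C2-C6 at the transition state of the acetoxy member.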